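Notes to self, starting with what sits at each reacting atom in the drawing: `Fc1cc(F)cc([C:4](=[CH2:3])[N-:9][N+:5]#[C:1]c2ccccc2)c1>>Fc1cc(F)cc([C:4]2=[N:9][N:5]=[C:1](c3ccccc3)[CH2:3]2)c1`.

As drawn, from left to right, this step is a 1,5-electrocyclisation of an N-vinyl nitrile imine.

Take the vinyl part. C3 is the methylene end: it bears two hydrogens and no other group, and its one heavy neighbour is C4, through a double bond. C4 carries the aryl ring, a phenyl with a fluorine on each meta position, and its third neighbour is N9. Both fluorines stand on that ring, and neither is attached to a reacting atom.

Now the nitrile imine part. N9 has two neighbours, C4 and N5, and bears the formal minus charge. N5 also has two neighbours, N9 and C1, and bears the formal plus charge. C1 is joined to N5 by a triple bond and carries a plain phenyl ring with no substituents. The two formal charges cancel, and the molecule is neutral overall.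

Read along the backbone, the atoms run C3, C4, N9, N5, C1: an open chain of five atoms, with C3 at one end and C1 at the other.

The bond changes come straight from comparing the two drawings. C1-C3 forms, and it is the one bond that is marked as new. C4-C3 drops to a single bond. N9-C4, single as drawn in the reactant, rises to a double bond. C1-N5, triple as drawn in the reactant, drops to a double bond. No bond breaks, and no hydrogen changes its atom.

The product has a new five-membered ring of C1, C3, C4, N9 and N5, with no formal charges left: C3 is a ring methylene, C4 keeps the aryl ring, and C1 keeps the phenyl ring.

Counted from the reactant at its lowest located minimum; in this class one molecule passes through the saddle point; all at B3LYP-D3(BJ)/def2-SVP, geometries and harmonic frequencies too, as an ideal gas at 298.15 K and 1 atm.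

The Gibbs free energy of activation is the electronic barrier plus the changes in zero-point energy and thermal enthalpy, plus the entropy term, which is minus the temperature times the change in entropy.

In electronic energy 16.5 kcal/mol, in free energy 17.7 kcal/mol: this reaction's correction comes to +1.2 kcal/mol.

One molecule keeps its translation and nearly all its rotation: the entropy term alone comes to +2.4 kcal/mol.

99 reactions of the class are counted: their median correction is +0.7 kcal/mol, and four of five run from -0.1 kcal/mol to +1.2 kcal/mol; here it lies at the upper end of that range.

Adding 0.7 kcal/mol to the electronic barrier of each of these reactions gave the one in free energy to within 0.8 kcal/mol in at least four cases in five: the margin to keep.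

For this reaction the sum is 17.2 kcal/mol, the computed barrier 17.7 kcal/mol: a gap of 0.5 kcal/mol, inside the margin.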